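`C[C@H:8]1[CH:5]=[C:1](c2cccc(C#N)c2)[CH2:2][S:9]1(=O)=O`

A: C8 carries a methyl group, C1 carries a benzene ring with a cyano group, and C2 is a bare methylene. S9 holds two oxygens and is bonded to both C8 and C2, while C5 is joined to C1 by the ring double bond. The ring has five atoms. The step as drawn is `C[C@H:8]1[CH:5]=[C:1](c2cccc(C#N)c2)[CH2:2][S:9]1(=O)=O>>C/[CH:8]=[CH:5]\[C:1](c1cccc(C#N)c1)=[CH2:2].O=[S:9]=O`.

B: Which bonds change?

A: C8-S9 and C2-S9 break, and S9 leaves with its two oxygens. C8-C5 rises to a double bond, C1-C2 rises to a double bond, and C5-C1 drops to a single bond. As drawn, from left to right, this step is a cheletropic loss of sulfur dioxide from a 3-sulfolene to a diene.

B: What would one expect from the structures alone?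

A: The forecaster reasoned that both bonds to S9 would go in one stage through a single transition state with no intermediate.

B: And the two bonds to S9, would they differ?

A: The forecaster argued that stretching C8-S9 would spread allylic character over C8, C5 and C1 with the methyl and the aryl group on its ends. It reasoned that stretching C2-S9 would leave the aryl group on the central carbon of the fragment, where it would help little. It concluded that C8-S9 would change earlier than C2-S9.

B: Where on the path should the top lie, and what should set its height?

A: The forecaster judged that the two ends would lie close in energy, so the transition state should be central. It expected the barrier to come from S9 having to pass through a bent geometry during rehybridization of the carbons, and it thought the methyl and aryl groups would lower it somewhat.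

B: Now the calculation.

A: What follows is electronic energy at B3LYP-D3(BJ)/def2-SVP in the gas phase wherever nothing else is named, with each barrier counted from the minimum at the reactant end of the path. Bond orders are Wiberg bond orders in the IAO basis.

B: What shape has the path?

A: The blind forecast that the path would run in one stage holds: the path has a single stage.

B: Where do C8-S9 and C2-S9 stand at the middle of the stretch?

A: 50% into the stretch of the path in which the bonds change, the electronic energy at B3LYP-D3(BJ)/def2-SVP in the gas phase stands at 22.8 kcal/mol above the minimum at the reactant end of the path; C8-S9 is 2.46 Å long (bond order 0.29), C2-S9 is 2.15 Å long (0.46).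

B: Where does the transition state lie?

A: The transition state comes at 55% of the stretch of the path in which the bonds change. The blind forecast that the transition state would be central holds: judged by how far the bond changes have come, the transition state is central.

B: How high is it?

A: The path has a barrier of 22.9 kcal/mol in electronic energy above the minimum at the reactant end of the path at B3LYP-D3(BJ)/def2-SVP in the gas phase. Beside it stands a barrier of 37.2 kcal/mol in electronic energy above the minimum at the reactant end of the path at ωB97M-V/def2-TZVP//B3LYP-D3(BJ)/def2-SVP in the gas phase. The blind forecast of 34.0 kcal/mol for the barrier in electronic energy above the minimum at the reactant end of the path at B3LYP-D3(BJ)/def2-SVP in the gas phase lies 11.1 kcal/mol over the calculated value.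

B: Do the two bonds to sulfur change together or one after the other?

A: C8-S9 reaches half of its change at 41% of the stretch of the path in which the bonds change; C2-S9 reaches half of its change at 57% of that stretch. The blind forecast that C8-S9 would change before C2-S9 along the path has the numbers leaning for it: they put C8-S9 ahead, though not by enough on every measure for a firm call.

B: And C8-S9 and C2-S9 beyond the transition state?

A: 97% into the stretch of the path in which the bonds change, the electronic energy at B3LYP-D3(BJ)/def2-SVP in the gas phase stands at 12.4 kcal/mol above the minimum at the reactant end of the path; C8-S9 is 2.91 Å long (bond order 0.04), C2-S9 is 2.67 Å long (0.10). At 97% of that stretch the path is not yet at its end: the energy there lies 11.0 kcal/mol above the minimum at the product end of the path. The calculation gives a reaction energy of 1.4 kcal/mol in electronic energy between the minima at the two ends of the path at B3LYP-D3(BJ)/def2-SVP in the gas phase. B3LYP-D3(BJ)/def2-SVP puts this step's reaction energy too low: on the same geometries ωB97M-V/def2-TZVP gives +13.7 kcal/mol.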